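`CC[C:7](=[O:8])/[CH:1]=[C:9](/C)[O:6][C:5](=O)c1cccc(F)c1`

The reacting atoms form a chain of three carbons capped by two oxygens. C7 carries an ethyl group and is doubly bonded to O8; C1 carries a single hydrogen and is doubly bonded to C9; C9 carries a methyl group and is singly bonded to O6. O6 is in turn bonded to C5, the carbonyl carbon of a meta-fluorobenzoyl group, whose other neighbours are its own carbonyl oxygen and the fluorinated benzene ring. The reactant is therefore an enol ester at the C9 end and an ethyl ketone at the C7 end. The C1-C9 double bond is drawn with C7 and O6 on one side of it. The step as drawn is `CC[C:7](=[O:8])/[CH:1]=[C:9](/C)[O:6][C:5](=O)c1cccc(F)c1>>CC/[C:7]([O:8][C:5](=O)c1cccc(F)c1)=[CH:1]/[C:9](C)=[O:6]`.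

Reading across the arrow, the acyl group has left O6 and stands on O8. So O8-C5 forms and O6-C5 breaks, while C5 keeps its aryl ring and its carbonyl oxygen. The chain rebuilds its bonds around this transfer: O6 ends as a ketone oxygen on C9, and O8 as an ester oxygen on C7. C9-O6 thus rises to a double bond and O8-C7 drops to a single bond. Between them, C7-C1 rises to a double bond and C1-C9 drops to a single bond, so the alkene has changed places within the chain. The three carbons stay linked in the order C7, C1, C9, and C1 keeps its hydrogen. The ethyl group stays on C7, the methyl group stays on C9, and the fluorine stays on its ring. The product `CC/[C:7](=[CH:1]/[C:9](C)=[O:6])[O:8][C:5](=O)c1cccc(F)c1` is thus an isomer with the same kinds of functional group as the reactant: an enol ester and a ketone, exchanged between the ethyl end and the methyl end. Its C7-C1 double bond is drawn with O8 and C9 on one side.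

How high is the barrier to this acyl transfer? Energies are electronic, at B3LYP-D3(BJ)/def2-SVP; the barrier is counted from the minimum at the reactant end of the path; each number in a solvent rests on single points at the gas-phase geometries and is set against the gas phase; 0.5 kcal/mol or less counts as about the same. The calculation gives this acyl transfer a barrier of 15.1 kcal/mol in the gas phase. Acetonitrile raises the barrier by 0.1 kcal/mol in the conductor-like model and lowers it by 0.2 kcal/mol in SMD: both count as about the same as in the gas phase. Toluene leaves the barrier unchanged to the tenth of a kcal/mol in the conductor-like model and lowers it by 0.1 kcal/mol in SMD: both count as about the same as in the gas phase. Acetonitrile and toluene leave the barrier about where the other does, 0.1 kcal/mol apart, both in the conductor-like model. The charges are IAO charges. As drawn, the labelled atoms are C1, C5, C7, C9, O6 and O8: the chain, its two oxygens and the carbonyl carbon of the acyl group; at them O8-C5 forms, O6-C5 breaks, C7-C1 and C9-O6 rise to double bonds, and O8-C7 and C1-C9 drop to single bonds. Signs aside, the labelled atoms bear 0.11 e more charge at the transition state than at the reactant end of the path. Of every 100 steps computed alike whose labelled atoms bear over 0.10 e more charge, signs aside, at the transition state, acetonitrile in the conductor-like model lowers the barrier in 62, leaves it about the same in 21 and raises it in 17: this step is one of the 21 with about the same barrier; in SMD acetonitrile leaves this step's barrier about the same.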